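What does it take to turn the left side of `Fc1ccc([CH2:9][C:6]Cl)cc1>>Fc1ccc(/[CH:9]=[CH:6]/Cl)cc1` into the right side? As drawn, from left to right, this step is a 1,2-shift of hydrogen in a singlet carbene.

Start with what the drawing fixes. On the left, C6 holds just two bonds, one to chlorine and one to C9. C9 holds the fluorine-bearing benzene ring, two hydrogens, one of them H9, and C6. On the right, the former H9 sits on C6. So H9-C9 breaks, H9-C6 forms, and C9-C6 rises to a double bond. The ring stays on C9 and the chlorine stays on C6. No other atom changes partners.

That much is bookkeeping, and the open questions lie beyond it. Where does H9 stand at the top of the path? How much of each bond change has happened there? Does charge shift between the two carbons on the way? How much does the crossing cost, and where does it end? The drawing answers none of these, and each one needs a number.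

Begin with distances, and with a scale for them. The calculation has H9-C9 at 1.12 Å at the reactant end of the path and H9-C6 at 1.09 Å at the product end of the path. Now the crossing itself. H9-C6 at the transition state, 1.35 Å, is longer than H9-C9, 1.28 Å.

Distances alone leave open how far each bond has changed. Charges are IAO charges and bond orders are Wiberg bond orders in the IAO basis, at B3LYP-D3(BJ)/def2-SVP. The two bonds to the moving hydrogen stand at H9-C6 with a bond order of 0.42 at the transition state and H9-C9 with a bond order of 0.48. Measured against the two ends of the path, H9-C6 stands at 41% of its change in bond order, and H9-C9 stands at 44% of its change in bond order. The two forming and breaking bonds have made 42% of their change in bond order on average. This is a central transition state. Between the two carbons, the optimised structure has C9-C6 with a bond order of 1.40 at the transition state. Does the path pause anywhere on the way? Along the path the bonds change in one stage.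

Next, the charges, each taken at both points. At C9 the calculation has -0.26 e on C9 at the reactant end of the path, then -0.13 e on C9 at the transition state. At C6 it has -0.14 e on C6 at the reactant end of the path, then -0.29 e on C6 at the transition state. The hydrogen in transit carries 0.19 e on H9 at the reactant end of the path, then 0.25 e on H9 at the transition state.

Only the energy remains. For the energies, unless something else is named, an energy here is an electronic energy at ωB97M-V/def2-TZVP on geometries from B3LYP-D3(BJ)/def2-SVP in the gas phase and a barrier is counted from the reactant at its lowest located minimum. How high is the pass? The climb comes out as a barrier of 7.7 kcal/mol at ωB97M-V/def2-TZVP//B3LYP-D3(BJ)/def2-SVP in the gas phase, in electronic energy, above the reactant at its lowest located minimum. And where does the step end? It ends at a reaction energy of -60.0 kcal/mol at ωB97M-V/def2-TZVP//B3LYP-D3(BJ)/def2-SVP in the gas phase, in electronic energy, between the reactant and the product, each at its lowest located minimum.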